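Trust nothing but the drawing, and begin there: `CC(C)/[CH:5]=[S+:2]/[O-:3].CC(C)[C:1]#[CH:8]>>CC(C)[C@@H:5]1[S:2][O:3][C:1](C(C)C)=[CH:8]1`. On the left stands a chain of three atoms, C5, S2 and O3. C5 carries one hydrogen and an isopropyl group, and a double bond joins it to S2. S2 bears a formal positive charge, and O3, bonded to S2 alone, bears a formal negative charge. The other partner is a terminal alkyne: C1 carries a second isopropyl group, C8 carries a hydrogen, and a triple bond joins the two. The drawing pairs the ends: C5 goes to C8, the alkyne carbon with the hydrogen, and O3 goes to C1, the alkyne carbon with the isopropyl group.

The step drawn here, read from left to right, is a 1,3-dipolar cycloaddition of a sulfine (a thiocarbonyl oxide) to an alkyne.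

Read the right-hand side with the same care. C5-C8 forms and O3-C1 forms, so two new bonds appear, and the product holds a ring of five atoms: C5, S2, O3, C1 and C8. C5-S2 drops to a single bond, and C8-C1 drops to a double bond. S2 and O3 carry no formal charge in the product. The isopropyl groups stay on C5 and C1, with C8 between those two carbons in the ring, and C5 now carries four different groups.

What the drawing cannot give is the height of the climb or the timing of the new bonds. Two conventions are needed for those numbers. The level is B3LYP-D3(BJ)/def2-SVP in the gas phase and the energies are given in electronic energy, unless something else is named; a barrier is counted from the complex of the two partners. Further, the bond orders are of Wiberg's kind, in the IAO basis.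

Keep the attention on C5-C8 and O3-C1. Where does the transition state lie? The transition state comes at 36% of the stretch of the path in which the bonds change. What do those two bonds look like at that spot? At 36% of the stretch of the path in which the bonds change the electronic energy at B3LYP-D3(BJ)/def2-SVP in the gas phase is 16.0 kcal/mol above the complex of the two partners, with C5-C8 at 2.13 Å (bond order 0.38), O3-C1 at 2.33 Å (0.23). How high is this saddle point, then? The calculation gives a barrier in electronic energy above the complex of the two partners at B3LYP-D3(BJ)/def2-SVP in the gas phase that comes to 16.0 kcal/mol. Beside it stands a barrier in electronic energy above the complex of the two partners at ωB97M-V/def2-TZVP//B3LYP-D3(BJ)/def2-SVP in the gas phase that comes to 24.0 kcal/mol. Is the transition state early or late by the bond orders of C5-C8 and O3-C1? The two forming bonds have made 30% of their change in bond order at the transition state, on average: by that measure (under 40% early, over 60% late) it is early; where it lies on the way, in per cent of the stretch, is another measure.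

The path has a single stage. Along it, do C5-C8 and O3-C1 change together, or one after the other? Along the path O3-C1 lags behind C5-C8. At what points of the stretch does each bond reach the middle of its change? C5-C8 reaches half of its change at 43% of the stretch of the path in which the bonds change, and O3-C1 reaches half of its change at 59% of that stretch.

What do C5-C8 and O3-C1 show on the other side of the barrier? At 99% of the stretch of the path in which the bonds change the electronic energy at B3LYP-D3(BJ)/def2-SVP in the gas phase is 40.7 kcal/mol below the complex of the two partners, with C5-C8 at 1.56 Å (bond order 0.99), O3-C1 at 1.46 Å (0.97). The point at 99% of that stretch is not the path's end: its energy stands 20.3 kcal/mol above the minimum at the product end of the path. The step has a reaction energy in electronic energy between the minima at the two ends of the path at B3LYP-D3(BJ)/def2-SVP in the gas phase that comes to -61.0 kcal/mol. A basis as small as def2-SVP describes oxidised sulfur poorly. With the geometries unchanged, a better level, ωB97M-V/def2-TZVP, gives this step a reaction energy of -50.9 kcal/mol.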